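What has to be known before any number is believed? Start with the drawing: `Fc1cccc([N:9]=[N+:5]=[N-:7])c1.O=[N+]([O-])[C:1]1=[CH:8]CCC1>>O=[N+]([O-])[C@@:1]12CCC[C@@H:8]1[N:9](c1cccc(F)c1)[N:5]=[N:7]2`. On the alkene, C1 carries the nitro group and C8 carries a hydrogen, and both belong to a five-membered carbon ring. On the azide, N9 carries the phenyl ring with its fluorine, and N7 is the terminal nitrogen. N9-C8 and N7-C1 are the new bonds, and C8-C1 and N9-N5 each drop to a single bond. In the product, N9, N5 and N7 stand with C8 and C1 in a second five-membered ring.

The step drawn here, read from left to right, is a 1,3-dipolar cycloaddition of an azide to an alkene.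

Two questions stay open. How high is the barrier of this step, and how much does the number depend on the level that delivers it? The saddle point and the minima on both sides were optimised at B3LYP-D3(BJ)/def2-SVP, and each other level named here is a single point on those geometries. Unless something else is named, an energy here is an electronic energy at B3LYP-D3(BJ)/def2-SVP in the gas phase and a barrier is counted from the separated molecules. For the climb, the calculation gives a barrier of 9.7 kcal/mol in electronic energy above the separated molecules at B3LYP-D3(BJ)/def2-SVP in the gas phase. The step as a whole comes with a -30.6 kcal/mol reaction energy in electronic energy between the separate, relaxed molecules of the two sides at B3LYP-D3(BJ)/def2-SVP in the gas phase.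

What happens when the basis set alone is exchanged? One alternative gives a barrier of 8.9 kcal/mol in electronic energy above the separated molecules at B3LYP-D3(BJ)/6-31G(d)//B3LYP-D3(BJ)/def2-SVP in the gas phase. Its counterpart for the whole step is a -30.8 kcal/mol reaction energy in electronic energy between the separate, relaxed molecules of the two sides at B3LYP-D3(BJ)/6-31G(d)//B3LYP-D3(BJ)/def2-SVP in the gas phase. The sceptic still wants the difference stated: going from B3LYP-D3(BJ)/def2-SVP to B3LYP-D3(BJ)/6-31G(d)//B3LYP-D3(BJ)/def2-SVP, in electronic energy in the gas phase, moves the barrier, counted from the separated molecules, by 0.8 kcal/mol: the two values count as about the same.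

And a third basis set? Here the climb comes out as a barrier of 13.9 kcal/mol in electronic energy above the separated molecules at B3LYP-D3(BJ)/def2-TZVP//B3LYP-D3(BJ)/def2-SVP in the gas phase. The whole step stands at a -23.1 kcal/mol reaction energy in electronic energy between the separate, relaxed molecules of the two sides at B3LYP-D3(BJ)/def2-TZVP//B3LYP-D3(BJ)/def2-SVP in the gas phase. Against the starting level, going from B3LYP-D3(BJ)/def2-SVP to B3LYP-D3(BJ)/def2-TZVP//B3LYP-D3(BJ)/def2-SVP, in electronic energy in the gas phase, raises the barrier, counted from the separated molecules, by 4.2 kcal/mol.

Now return to the original basis set and exchange the functional: what comes out? The calculation has a barrier of 9.6 kcal/mol in electronic energy above the separated molecules at PBE0-D3(BJ)/def2-SVP//B3LYP-D3(BJ)/def2-SVP in the gas phase. For the whole step it has a -38.0 kcal/mol reaction energy in electronic energy between the separate, relaxed molecules of the two sides at PBE0-D3(BJ)/def2-SVP//B3LYP-D3(BJ)/def2-SVP in the gas phase. Once more the difference needs its own statement: going from B3LYP-D3(BJ)/def2-SVP to PBE0-D3(BJ)/def2-SVP//B3LYP-D3(BJ)/def2-SVP, in electronic energy in the gas phase, moves the barrier, counted from the separated molecules, by 0.1 kcal/mol: the two values count as about the same.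

One check remains, with functional and basis set both exchanged. This single point yields a barrier of 18.0 kcal/mol in electronic energy above the separated molecules at ωB97X-D/def2-TZVP//B3LYP-D3(BJ)/def2-SVP in the gas phase. Beside it stands a -30.0 kcal/mol reaction energy in electronic energy between the separate, relaxed molecules of the two sides at ωB97X-D/def2-TZVP//B3LYP-D3(BJ)/def2-SVP in the gas phase. Measured from the starting level, going from B3LYP-D3(BJ)/def2-SVP to ωB97X-D/def2-TZVP//B3LYP-D3(BJ)/def2-SVP, in electronic energy in the gas phase, raises the barrier, counted from the separated molecules, by 8.3 kcal/mol.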